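`C(c1ncc(n1Cc1c2c[cH:2][n:6]([c:4]2[cH:9]cc1)-[c:10]1[cH:3]ccc[c:8]1-[c:11]1n[nH]n[n:7]1)C(=O)O)CCC`

The moving part of this case is the bond N6-C10, which joins the indole nitrogen to a phenyl ring: `C(c1ncc(n1Cc1c2c[cH:2][n:6]([c:4]2[cH:9]cc1)-[c:10]1[cH:3]ccc[c:8]1-[c:11]1n[nH]n[n:7]1)C(=O)O)CCC`. The step is a biaryl-type turn through the plane. Next to the axis, C4 belongs to a fused ring, C2 bears a hydrogen, C8 bears an aryl ring and C3 bears a hydrogen. At the saddle point C4 faces C3 and C2 faces C8. A second flat form, C4 beside C8, was left out. The imidazole ring, with its butyl chain and its acid group, hangs from the six-membered part of the indole through a methylene link, on the far side of that ring from N6-C10. The origin of the energies and coordinates is OrbMol v2, a neural network potential.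

The forecaster read two contacts off the drawing, both arising together as the rings passed through the plane. H3 on C3 was taken to press against H9 across the bay around C4, while the tetrazole on C8 was judged the more serious partner for H2 on C2, its effect softened by the outward splay of a five-membered ring. The tetrazole was pictured turning almost square to the phenyl ring, offering an edge, with a nitrogen near N7 perhaps taking a weak contact from H2. Angles at C10 and N6 were thought likely to open, and both rings to bend a little out of plane. At the start the forecaster placed the rings strongly twisted but short of square, held there by some dispersion contact between the tetrazole and indole faces, with little conjugation through nitrogen. The barrier was then pitched like that of a biaryl with one ortho group, pulled down by the five-membered geometry and pushed up by the bulky substituent.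

The potential approximates ωB97M-V with def2-TZVPD. The path was traced from the form it leaves, through the transition state, to the form it reaches. Counting starts at the starting minimum, with gas-phase electronic energy. The calculation yields a barrier of 16.3 kcal/mol. The path was followed from one initial conformer. The guess for the barrier, 9.5 kcal/mol, ended up 6.8 kcal/mol too low. The profile also holds a return barrier of 15.0 kcal/mol. The second minimum sits 1.3 kcal/mol above the first.

The geometry comes next, beginning with the torsion at the moving bond. The twist about N6-C10 reads 1° at the saddle, against about 65° in the form it leaves and about 65° in the form it reaches. The guess for the twist at the start, 66°, lay about 1° too wide. The dihedral angle C4-N6-C10-C8 measures -179° at the saddle point. N6-C10 is 1.42 Å at all three points. At the saddle point the angle C2-N6-C10 comes to 124°; it is 125° in the form it leaves and 126° in the form it reaches. The indole and the phenyl ring then meet along both sides of the bond. At the transition state, where C4 meets C3, H9···H3 is down to 1.65 Å. On the edge where C2 faces C8, the closest contact at the transition state is H2···C11 at 2.14 Å. One further motion completes the account of the passage. C8-C11 turns as well on the way.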